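Start with the drawing and ask what sits on each reacting atom: `CC(=O)[N-:7]/[N+:2](C)=[N:3]/C.C/[CH:6]=[CH:9]/CC#N>>CC(=O)[N:7]1[N:2](C)[N:3](C)[C@H:9](CC#N)[C@H:6]1C`. What do you see? N7 carries an acetyl group and the formal negative charge. N2 carries a methyl group and the formal positive charge, and N3 carries a methyl group of its own. On the alkene, C6 bears a methyl group and C9 bears a cyanomethyl group, which puts the cyano group one carbon away from the double bond.

Which bonds change? N3-C9 and N7-C6 are the two bonds that form, while N3-N2, drawn double, drops to a single bond, and so does C9-C6. The product as drawn holds a five-membered ring of three nitrogens and two carbons.

As drawn, from left to right, this step is a 1,3-dipolar cycloaddition of an azimine to an alkene.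

So what should you look for from the structures alone? Here is how a forecaster reasoned. The forecaster reasoned that the acetyl group on N7 would spread the negative charge of the dipole and make it less reactive. The forecaster judged that the cyano group would withdraw only mildly from its remote position. The forecaster expected both points to keep the barrier from being low.

And the overall energy change? The forecaster reasoned that two new carbon-nitrogen single bonds would replace the alkene's pi bond and the delocalized dipole. It thought that the two nitrogen-nitrogen single bonds of the ring and the lost delocalization would be costs. The forecaster concluded that the step should be clearly downhill. It expected less gain than from a carbon-rich cycloaddition.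

Before any number, you need the convention: the level is ωB97M-V/def2-TZVP//B3LYP-D3(BJ)/def2-SVP in the gas phase and the energies are given in electronic energy, unless something else is named; a barrier is counted from the separated molecules. The transition state computed for this step is the exo one.

How high is the saddle point? The calculation places it at a 14.6 kcal/mol barrier in electronic energy above the separated molecules at ωB97M-V/def2-TZVP//B3LYP-D3(BJ)/def2-SVP in the gas phase. The blind forecast of 20.0 kcal/mol for the barrier in electronic energy above the separated molecules at ωB97M-V/def2-TZVP//B3LYP-D3(BJ)/def2-SVP in the gas phase came out 5.4 kcal/mol too high.

Is that the barrier? It is one of several numbers for one and the same saddle point, so let us walk through them. Zero-point energy is the vibrational energy that a molecule keeps even at absolute zero. With that term included, you have a 16.4 kcal/mol barrier in electronic energy with zero-point energy above the separated molecules at ωB97M-V/def2-TZVP//B3LYP-D3(BJ)/def2-SVP in the gas phase. Next in line comes a 15.5 kcal/mol barrier in enthalpy above the separated molecules at ωB97M-V/def2-TZVP//B3LYP-D3(BJ)/def2-SVP in the gas phase. Now take free energy, and you get a 30.8 kcal/mol barrier in free energy (harmonic, 1 atm) above the separated molecules at ωB97M-V/def2-TZVP//B3LYP-D3(BJ)/def2-SVP in the gas phase. Going from electronic energy to free energy (harmonic, 1 atm) at B3LYP-D3(BJ)/def2-SVP in the gas phase raises the barrier, counted from the separated molecules, by 16.3 kcal/mol. Change the treatment of the low modes and the figure is a 31.0 kcal/mol barrier in free energy (low modes after Grimme, 1 atm) above the separated molecules at ωB97M-V/def2-TZVP//B3LYP-D3(BJ)/def2-SVP in the gas phase. Move to the other standard state and the calculation has a 28.9 kcal/mol barrier in free energy (harmonic, 1 M) above the separated molecules at ωB97M-V/def2-TZVP//B3LYP-D3(BJ)/def2-SVP in the gas phase and a 29.2 kcal/mol barrier in free energy (low modes after Grimme, 1 M) above the separated molecules at ωB97M-V/def2-TZVP//B3LYP-D3(BJ)/def2-SVP in the gas phase.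

Where does the step lead? The path ends with a reaction energy of -26.0 kcal/mol in electronic energy between the minima at the two ends of the path at ωB97M-V/def2-TZVP//B3LYP-D3(BJ)/def2-SVP in the gas phase. The path also shows a reaction energy of -22.4 kcal/mol in electronic energy between the minima at the two ends of the path at B3LYP-D3(BJ)/def2-SVP in the gas phase. The separate molecules give a reaction energy of -49.7 kcal/mol in electronic energy between the separate, relaxed molecules of the two sides at ωB97M-V/def2-TZVP//B3LYP-D3(BJ)/def2-SVP in the gas phase. The blind forecast of -25.0 kcal/mol for the reaction energy in electronic energy between the separate, relaxed molecules of the two sides at ωB97M-V/def2-TZVP//B3LYP-D3(BJ)/def2-SVP in the gas phase came out 24.7 kcal/mol too high.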